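What the forecaster saw first in `C[S@:2]([CH2:9][C:3](C(F)(F)F)=[CH2:6])=[O:4]>>C[S:2][O:4][CH2:6][C:3](C(F)(F)F)=[CH2:9]` was an allyl group on a sulfoxide sulfur. The step drawn here, read from left to right, is a [2,3]-sigmatropic rearrangement of an allylic sulfoxide or selenoxide (the Mislow-Evans type).

The drawing can be read from atom to atom. On the left, S2 carries a methyl group, the oxygen O4 and the methylene carbon C9. C9 is joined to C3, C3 bears the trifluoromethyl group, and C3 is double-bonded to the methylene end C6. On the right, S2 keeps its methyl group and O4, and O4 is now bonded to C6 as well. So C6-O4 forms and C9-S2 breaks. The double bond has moved: C3-C9 rises to a double bond and C6-C3 drops to a single bond. S2-O4 drops to a single bond too.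

The forecaster pictured one cyclic transition state with both partial bonds present at once. The forecaster reasoned that O4 would swing over to C6 while C9-S2 would let go. The trifluoromethyl group on C3 was thought to stand apart from the bonds that change. The forecaster expected its electron pull to make C6 a somewhat better partner for the oxygen. The barrier should then stay close to that of a plain allyl sulfoxide, perhaps a little lowered. In the forecaster's view the sulfenate would be the higher-energy side, and that should push the transition state somewhat toward product. The two partial bonds should still stretch to roughly similar degrees. The forecaster expected C6-O4 to stay well beyond its final single-bond length, and it expected C9-S2 to be clearly stretched. The forecaster concluded that the bond changes would stand roughly midway. It judged the transition state central.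

What does the calculation make of the step? What follows is electronic energy at ωB97M-V/def2-TZVP on geometries from B3LYP-D3(BJ)/def2-SVP in the gas phase wherever nothing else is named, with each barrier counted from the reactant at its lowest located minimum. Between the two sides of the step lies a 2.4 kcal/mol reaction energy in electronic energy between the separate, relaxed molecules of the two sides at ωB97M-V/def2-TZVP//B3LYP-D3(BJ)/def2-SVP in the gas phase. The climb comes out as a 25.1 kcal/mol barrier in electronic energy above the reactant at its lowest located minimum at ωB97M-V/def2-TZVP//B3LYP-D3(BJ)/def2-SVP in the gas phase. The blind forecast of 24.0 kcal/mol for the barrier in electronic energy above the reactant at its lowest located minimum at ωB97M-V/def2-TZVP//B3LYP-D3(BJ)/def2-SVP in the gas phase was 1.1 kcal/mol too low, which counts as a hit.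

Next come the two bonds that the step is about. The breaking bond starts out with a C9-S2 distance of 1.88 Å at the reactant end of the path. Next comes a C9-S2 distance of 2.41 Å at the transition state. The forecast of 2.40 Å for C9-S2 was 0.01 Å too short, which counts as a hit.

The forming bond ends up with a C6-O4 distance of 1.43 Å at the product end of the path. On the way there the optimised structure has a C6-O4 distance of 2.02 Å at the transition state. The forecast of 2.05 Å for C6-O4 was 0.03 Å too long, which counts as a hit.

Lengths are one measure, and bond orders and charges are another. By bond order is meant the Wiberg bond order in the IAO basis, by charge the IAO charge, at B3LYP-D3(BJ)/def2-SVP. How does the charge sit on the reacting atoms? The sulfur atom starts with a charge of 1.04 e on S2 at the reactant end of the path, and next comes a charge of 0.69 e on S2 at the transition state. The oxygen has a charge of -0.87 e on O4 at the reactant end of the path and then a charge of -0.67 e on O4 at the transition state. The allyl end that leaves sulfur has a charge of -0.39 e on C9 at the reactant end of the path and then a charge of -0.28 e on C9 at the transition state. The allyl end that takes up the oxygen has a charge of -0.25 e on C6 at the reactant end of the path and then a charge of -0.15 e on C6 at the transition state.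

What do the bonds look like at the top of the climb? The two partial bonds show a C6-O4 bond order of 0.40 and a C9-S2 bond order of 0.40. The allyl frame shows a C3-C9 bond order of 1.41 and a C6-C3 bond order of 1.42. The link between sulfur and oxygen stands at an S2-O4 bond order of 1.16.

How far has the whole change come at that point? Along the path the bonds change in one stage. C6-O4 has covered 39% of the way to its product bond order at the transition state, and C9-S2 has covered 51% of the way to its product bond order. The two forming and breaking bonds have made 45% of their change in bond order on average. The blind forecast that the transition state would be central holds: the saddle point is central.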